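At the reactant end of the path the structure is `CCC#[N+][CH-]C=C(C)C`, and the reaction as drawn is `CC[C:5]#[N+:4][CH-:6]/[CH:2]=[C:8](/C)[CH3:1]>>CC/[CH:5]=[N:4]/[CH:6]=[CH:2]\[C:8](C)=[CH2:1]`. As drawn, from left to right, this step is a [1,6] shift of hydrogen from a methyl group, cis to the dipole on the far carbon of the vinyl group, to the nitrile carbon of a C-vinyl nitrile ylide, giving a 2-azatriene.

Read along the labels, the reactant is an open chain. C5 carries an ethyl group and is bonded to N4, which bears the formal positive charge. N4 is bonded to C6, which bears the formal negative charge. C6 is joined to C2, and C2 is double-bonded to C8. C8 carries two methyl groups; the carbon of one of them is C1, and C1 holds H1. On the product side, the former H1 stands on C5, which also keeps its ethyl group and is double-bonded to N4. C1 has become a methylene end on C8, the second methyl group remains on C8, and neither N4 nor C6 carries a formal charge.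

The drawing names one bond that forms and one that breaks: H1-C5 forms and H1-C1 breaks. In the same step, C1-C8 rises to a double bond, C2-C6 rises to a double bond, and C8-C2 drops to a single bond. The chain C1, C8, C2, C6, N4, C5 has six atoms, and H1 passes from C1 to C5 across it.

Two conventions apply to everything that comes next. The level is B3LYP-D3(BJ)/def2-SVP in the gas phase, the energies are given in electronic energy and a barrier is counted from the minimum at the reactant end of the path, unless something else is named. Charges are IAO charges and bond orders are Wiberg bond orders in the IAO basis.

The atom to watch on the way up is H1, placed between C1 and C5: once 26% of the stretch of the path in which the bonds change lies behind, the electronic energy at B3LYP-D3(BJ)/def2-SVP in the gas phase has come to 6.7 kcal/mol above the minimum at the reactant end of the path; H1-C5 measures 1.87 Å (bond order 0.10), H1-C1 measures 1.13 Å (0.85).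

Where does the transition state lie? The transition state comes at 58% of the stretch of the path in which the bonds change. How far have the bond changes come at that saddle point? Judged by how far the bond changes have come at the transition state, 44% on average (under 40% early, over 60% late), the transition state is central; the per cent of the stretch says where it lies on the way, which is another measure. How high is the saddle point? The calculation gives an 11.4 kcal/mol barrier at B3LYP-D3(BJ)/def2-SVP in the gas phase, in electronic energy, above the minimum at the reactant end of the path. Beside it stands a 14.0 kcal/mol barrier at ωB97M-V/def2-TZVP//B3LYP-D3(BJ)/def2-SVP in the gas phase, in electronic energy, above the minimum at the reactant end of the path. The path has a single stage.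

On the far side of the saddle point, the same three atoms, H1, C1 and C5, are the ones to read: once 75% of the stretch of the path in which the bonds change lies behind, the electronic energy at B3LYP-D3(BJ)/def2-SVP in the gas phase has come to 4.1 kcal/mol above the minimum at the reactant end of the path; H1-C5 measures 1.15 Å (bond order 0.75), H1-C1 measures 1.66 Å (0.16).

The path goes on beyond the point at 75% of that stretch: the energy there is still 21.6 kcal/mol above the minimum at the product end of the path. The step as a whole carries a -17.5 kcal/mol reaction energy at B3LYP-D3(BJ)/def2-SVP in the gas phase, in electronic energy, between the minima at the two ends of the path.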